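Consider the reaction `N=[C:2]=[CH:6][CH:4]=[CH2:3].N=[CH2:7]>>[H]\N=[CH:7]/[C:2](=N/[H])/[CH:6]=[CH:4]\[CH3:3]`, in which a small imine adds across a conjugated ketenimine to give one molecule. How high is the barrier, and what are the lengths of C3-H7, C2-C7 and C7-H7 at the transition state? The energies are electronic energies at B3LYP-D3/TZVP in the gas phase, each side as the set optimised it, each molecule on its own: the energies and the saddle point come from the RGD1 data set, which assigned the saddle point to this reaction with a trained classifier and reports no path followed from it at a DFT level. Ours are the bond orders (Wiberg, IAO basis) and the IAO charges, at B3LYP-D3(BJ)/def2-SVP on the set's geometries.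

What has to be known before any number? Begin with what is drawn. In `N=[C:2]=[CH:6][CH:4]=[CH2:3]` the chain of carbons runs C2, C6, C4, C3, with a terminal methylene group at C3 and the nitrogen on C2. In `N=[CH2:7]` the carbon C7 carries H7. In the product C7 is bonded to C2 and the former H7 sits on C3. So C2-C7 forms, C3-H7 forms, and C7-H7 breaks. Within the chain, C2-C6 drops to a single bond, C6-C4 rises to a double bond, and C3-C4 drops to a single bond. The reacting atoms C2, C6, C4, C3, H7 and C7 form a ring of six atoms at the transition state.

Where do the three forming and breaking bonds stand in that ring? The optimised saddle point shows C3-H7 at 1.73 Å and C2-C7 at 1.86 Å and C7-H7 at 1.21 Å at the transition state. Which of the two new bonds has come further? On that question, at the transition state, C3-H7 is less advanced than C2-C7; in shares, C2-C7 stands at 53% of its change in bond order at the transition state, and C3-H7 stands at 23% of its change in bond order. And how does the carbon-carbon bond compare with the bond that gives up the hydrogen? Here C2-C7 is further along than C7-H7 at the transition state.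

What kind of transition state is this overall? By the bond orders, the three forming and breaking bonds have made 36% of their change in bond order on average at the transition state, and this is an early transition state.

How high is the climb? The calculation finds a barrier of 38.7 kcal/mol above the separate reactants. What lies on the product side? The step has a -31.9 kcal/mol reaction energy. For the way back, the computed value is a 70.6 kcal/mol reverse barrier above the product.

The answer: a barrier of 38.7 kcal/mol above the separate reactants at B3LYP-D3/TZVP; C3-H7 at 1.73 Å and C2-C7 at 1.86 Å and C7-H7 at 1.21 Å at the transition state.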